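`C[C@@:9]1([CH:3]=O)[CH:1]=[CH:6][CH:8]=[C:7]1C1CCCC1>>C[C:9]1=[C:7](C2CCCC2)[CH:8]=[CH:6][C@H:1]1[CH:3]=O`

`C[C@:9]1([CH:3]=O)[CH:1]=[CH:6][CH:8]=[C:7]1c1ccc(C(F)(F)F)cc1>>C[C:9]1=[C:7](c2ccc(C(F)(F)F)cc2)[CH:8]=[CH:6][C@@H:1]1[CH:3]=O`

As drawn, from left to right, either reaction is a [1,5]-sigmatropic shift of an acyl group around a cyclopentadiene ring.

One group separates these two structures: the group on C7. In the cyclopentyl member it is a cyclopentyl ring. In the 4-(trifluoromethyl)phenyl member it is a phenyl ring with a trifluoromethyl group para to the carbon attached to C7. The rest of the connectivity is common to both. Each reactant is a cyclopentadiene with a quaternary ring carbon, C9, which bears a methyl group and an aldehyde group whose carbon is C3. Going round the ring from C9, the atoms are C1, C6, C8 and C7, and C7 is bonded back to C9. The ring double bonds are drawn at C1-C6 and C8-C7, and C1, C6 and C8 each carry a hydrogen.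

In both reactions the C3-C1 bond forms and the C3-C9 bond breaks, so the aldehyde carbon passes from C9 to its ring neighbour C1. C9-C7 rises to a double bond, and so does C6-C8. C1-C6 drops to a single bond, and so does C8-C7. The varied group sits on C7, which is bonded directly to C9, the atom where a bond breaks, and is two bonds away from C1. C7 itself is in neither the bond that forms nor the bond that breaks. Each product is again a cyclopentadiene: C1 is now the saturated ring carbon, with a hydrogen and the aldehyde group, while C9 keeps the methyl group and C7 keeps the varied group.

Which barrier is the lower is said only for gaps over 1.0 kcal/mol; the two barriers have the same kind of zero: the reactant at its lowest located minimum; each structure is the one optimised in the gas phase, with the solvent model added by a single-point calculation; the barriers are given in electronic energy, all of them at B3LYP-D3(BJ)/def2-SVP.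

The cyclopentyl member comes to a barrier of 15.0 kcal/mol in the gas phase, the 4-(trifluoromethyl)phenyl member to one of 16.1 kcal/mol, a gap of 1.1 kcal/mol with the cyclopentyl member as the lower.

The cyclopentyl member's barrier stands at 15.1 kcal/mol and the 4-(trifluoromethyl)phenyl member's at 16.2 kcal/mol in a conductor-like polarizable continuum model of toluene; between the two lies a gap of 1.1 kcal/mol, the cyclopentyl member being the lower.

With the change of medium the cyclopentyl member's barrier moves by +0.1 kcal/mol and the 4-(trifluoromethyl)phenyl member's by +0.1 kcal/mol: taken as the 4-(trifluoromethyl)phenyl member's barrier less the cyclopentyl member's, the gap is +1.1 kcal/mol before the change and after, the same to the tenth.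

Over 119 counted pairs, made of 98 reactions of this class, a barrier's move has a median size of 0.2 kcal/mol, a gap's move one of 0.1 kcal/mol, and eight of ten gaps move by no more than 0.3 kcal/mol; the order that is called in the gas phase, in 33 pairs, stands in the conductor-like model of toluene in 29, is turned round in none and is too close to call in 4; this pair is among those counted.

Turning to a further pair of the class, the gap in the conductor-like model of toluene is usually found within 0.3 kcal/mol of the gap in the gas phase; the barriers themselves move at least twice as far: 0.2 kcal/mol in the median against 0.1 kcal/mol; what is counted is what the change of medium does to a pair's gap, not the error of the continuum model.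

Worked on this pair: a move of 0.0 kcal/mol, within the allowance of 0.3 kcal/mol; and the order stands: the lower barrier is the cyclopentyl member's in the gas phase and in the conductor-like model of toluene.

How often such an estimate holds was counted on some computed cases of the class; for further cases it may hold less often.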